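Look at what sits on the reacting atoms in `CC(=O)O/[CH:8]=[CH:7]/[CH:4]=[CH2:9].C[N:3]=[O:6]>>CC(=O)O[C@H:8]1[CH:7]=[CH:4][CH2:9][O:6][N:3]1C`. The step drawn here, read from left to right, is a hetero-Diels-Alder reaction of a diene with a heterodienophile. Which molecule is which? The diene is `[CH2:9]=[CH:4]/[CH:7]=[CH:8]/OC(C)=O`, a chain of four carbons running C8, C7, C4, C9. C8 carries an acetoxy group through its oxygen and one hydrogen, C7 and C4 carry one hydrogen each, and C9 is a methylene end. The heterodienophile is `C[N:3]=[O:6]`, nitrosomethane: a methyl group sits on N3, and O6 is bonded to N3 alone. Which bonds change? Two bonds form, C8-N3 and C9-O6. C8-C7 drops to a single bond, and so does C4-C9, while C7-C4 rises to a double bond. N3-O6 drops to a single bond as well. What is new in the product? `CC(=O)O[C@H:8]1[CH:7]=[CH:4][CH2:9][O:6][N:3]1C` is a six-membered ring closed by the two new bonds: C8 now bears the acetoxy group, a hydrogen and N3, N3 keeps its methyl group, and O6 now bears C9. Measured from the separated molecules, the two barriers share one level, B3LYP-D3(BJ)/def2-SVP in the gas phase, which also gave geometries and harmonic frequencies; in this class two molecules meet at the saddle point. Vibrations keep half a quantum each even at absolute zero: the zero-point energy; its change on the way to the saddle point goes into the barrier. A correction of +2.4 kcal/mol leads from this step's barrier of 2.9 kcal/mol in electronic energy to 5.3 kcal/mol with zero-point energy. 630 steps counted for the class: a median correction of +2.0 kcal/mol, four in five between +1.4 kcal/mol and +2.5 kcal/mol; this step's correction lies inside that range. With 2.0 kcal/mol added, the electronic barrier met the barrier with zero-point energy within 0.6 kcal/mol in at least four of five counted steps; the same serves for a further step of the class. Here: 4.9 kcal/mol by the sum, 5.3 kcal/mol by the calculation: 0.4 kcal/mol apart, inside the margin.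

How often such an estimate holds was counted on some computed cases of the class; for further cases it may hold less often.

On the same geometries the more reliable ωB97M-V/def2-TZVP gives this step an electronic barrier of 11.8 kcal/mol.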